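The 3-furyl member is drawn as `c1cc([C:8]([CH:4]=[C:5]=[O:6])=[O:10])co1.CS(=O)(=O)/[N:9]=[CH:7]/C>>CS(=O)(=O)[N:9]1[C:5](=[O:6])[CH:4]=[C:8](c2ccoc2)[O:10][C@H:7]1C`, and the cyclopropyl member as `C1CC1[C:8]([CH:4]=[C:5]=[O:6])=[O:10].CS(=O)(=O)/[N:9]=[CH:7]/C>>CS(=O)(=O)[N:9]1[C:5](=[O:6])[CH:4]=[C:8](C2CC2)[O:10][C@H:7]1C`. One class holds both reactions shown: taken from left to right as drawn, either one is a [4+2] cycloaddition of an alpha-oxoketene with an imine to a 2,3-dihydro-1,3-oxazin-4-one.

The single change between the two members is the group on C8: a 3-furyl ring in the 3-furyl member, a cyclopropyl ring in the cyclopropyl member. Each left-hand side holds two molecules. One is the alpha-oxoketene, a chain in which C8 carries the group and a double bond to O10 and is joined to C4, while C5 is doubly bonded to C4 and to O6. The other is the imine, with a double bond between C7 and N9; C7 carries a methyl group and N9 a methylsulfonyl group. Each right-hand side holds one molecule, whose ring runs O10, C7, N9, C5, C4, C8 and back to O10. The ring is six-membered. Two bonds are new: O10-C7 and C5-N9. No link between two labelled atoms is gone. O10-C8 drops to a single bond, C4-C5 drops to a single bond, and C7-N9 drops to a single bond. C8-C4 rises to a double bond. On both sides the group sits on C8, itself an atom whose bonds change, as an end of O10-C8 and of C8-C4. C8 is no end of either new bond; its neighbour O10 is an end of O10-C7.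

A difference of 1.0 kcal/mol or less is too close to call; above that, the lower reaction energy is the more negative or less positive one; structures are not part of the comparison: reactants and products are those optimised at B3LYP-D3(BJ)/def2-SVP for both levels; only the level changes; the reaction energies stay electronic and in the gas phase; both reaction energies are defined alike: the difference between the separate, relaxed molecules of the two sides, with the left-hand side subtracted.

For the reaction energy at B3LYP-D3(BJ)/def2-SVP the calculation returns -40.4 kcal/mol for the 3-furyl member and -38.9 kcal/mol for the cyclopropyl member; the 3-furyl member's reaction energy is the lower of the two, by 1.5 kcal/mol.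

The 3-furyl member has a reaction energy of -29.3 kcal/mol at B3LYP-D3(BJ)/def2-TZVP, the cyclopropyl member one of -27.7 kcal/mol; the two differ by 1.6 kcal/mol, with the 3-furyl member the lower.

The difference, the cyclopropyl member's reaction energy less the 3-furyl member's, is what a formal exchange would cost or give: the cyclopropyl member's reaction forwards together with the 3-furyl member's backwards.

On going from B3LYP-D3(BJ)/def2-SVP to B3LYP-D3(BJ)/def2-TZVP the reaction energy of the 3-furyl member shifts by +11.1 kcal/mol, the one of the cyclopropyl member by +11.2 kcal/mol; the difference between the two changes by 0.1 kcal/mol, from +1.5 kcal/mol to +1.6 kcal/mol.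

The count for this class covers 40 pairs built from 35 reactions: this change of level shifts a reaction energy by 11.2 kcal/mol and the difference within a pair by 0.5 kcal/mol, median sizes; in eight pairs out of ten the difference changes by at most 1.2 kcal/mol; of 29 pairs with a lower member at B3LYP-D3(BJ)/def2-SVP, that member is still the lower at B3LYP-D3(BJ)/def2-TZVP in 29, the other one in none, and the call is too close in none; this pair was itself counted.

Given a further pair from this class, the difference at B3LYP-D3(BJ)/def2-SVP is kept as the estimate at B3LYP-D3(BJ)/def2-TZVP, with 1.2 kcal/mol either way covering eight cases out of ten; of the 29 ranked pairs the ranking survives in 29; single reaction energies are shifted at least twice as much, 11.2 kcal/mol against 0.5 kcal/mol in the median; the counts compare one setting with the other and give no verdict on either level.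

The rule, applied to this pair, misses by 0.1 kcal/mol, within the 1.2 kcal/mol allowed; the ranking is the same both times: the 3-furyl member lies lower at B3LYP-D3(BJ)/def2-SVP and at B3LYP-D3(BJ)/def2-TZVP.

How often such an estimate holds was counted on some computed cases of the class; for further cases it may hold less often.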